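Note to self, bonds to make and break, reading `CC(C)/[N:4]=[C:6](\C)[N-:7][N+:1]#[C:5]C1OCCO1>>CC(C)[n:4]1[c:6](C)[n:7][n:1][c:5]1C1OCCO1`: C5-N4 has to form, and the drawing has no bond breaking. In the reactant, C5-N1 is drawn as a triple bond, C6-N4 as a double bond and N7-C6 as a single bond. In the product all three stand in the new ring. The step drawn here, read from left to right, is a ring closure of an N-imidoyl nitrile imine to a 4H-1,2,4-triazole.

Now the neighbours. N4 carries the isopropyl group, C6 the methyl group and C5 the dioxolane ring. The formal charges are drawn as minus on N7 and plus on N1. The chain runs N4, C6, N7, N1, C5, so closing its two ends makes a ring. The ring in the product has five members, three of them nitrogen.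

Open questions for the transition state: how long is the new bond there? How much of the change has happened by then, and do the three drawn bonds in the chain move with it? Do the charges on the two ends of the new bond shift on the way there?

The optimised saddle point has C5-N4 at 2.48 Å at the transition state, against C5-N4 at 1.38 Å at the product end of the path. For the electronic picture, charges are IAO charges and bond orders are Wiberg bond orders in the IAO basis, at B3LYP-D3(BJ)/def2-SVP. C5-N4 stands at 12% of its change in bond order at the transition state. The new bond has a C5-N4 bond order of 0.20. Around it, the structure has a C5-N1 bond order of 2.19, a C6-N4 bond order of 1.74 and an N7-C6 bond order of 1.12. Where between reactant and product does this structure lie? This is an early transition state. Does anything stand between the two ends of the path? The path runs in two stages through a single transition state, with no minimum between them.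

On to the charges at the two ends of the new bond. The calculation starts from C5 with a charge of -0.02 e at the reactant end of the path and N4 with a charge of -0.38 e. Next come C5 with a charge of 0.02 e at the transition state and N4 with a charge of -0.33 e.

Now the energies: here the level is ωB97M-V/def2-TZVP//B3LYP-D3(BJ)/def2-SVP in the gas phase, energies are told in electronic energy and a barrier is measured from the minimum at the reactant end of the path, save where something else is named. How high is the climb to the saddle point? The computed answer is a barrier of 5.8 kcal/mol above the minimum at the reactant end of the path, in electronic energy at ωB97M-V/def2-TZVP//B3LYP-D3(BJ)/def2-SVP in the gas phase. Does a surrounding medium change that height? The barrier, counted from the reactant at its lowest located minimum, falls by 1.1 kcal/mol on the way from the gas phase into the SMD (solvation model based on density) continuum model of acetonitrile, at B3LYP-D3(BJ)/def2-SVP, in electronic energy. For the second medium, the barrier, counted from the reactant at its lowest located minimum, moves by 0.3 kcal/mol on the way from the gas phase into the SMD (solvation model based on density) continuum model of toluene, at B3LYP-D3(BJ)/def2-SVP, in electronic energy: the two values count as about the same. And where does the step end? The product lies at a -63.8 kcal/mol reaction energy between the minima at the two ends of the path, in electronic energy at ωB97M-V/def2-TZVP//B3LYP-D3(BJ)/def2-SVP in the gas phase.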